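Bonds to make in `C/[N+:5]([CH2-:4])=[CH:9]\[C:8](C)=O.COCC[C:3]#[CH:7]>>COCC[C:3]1=[CH:7][C@H:9]([C:8](C)=O)[N:5](C)[CH2:4]1`: C9-C7 and C4-C3; none has to be broken outright. The step drawn here, read from left to right, is a 1,3-dipolar cycloaddition of an azomethine ylide to an alkyne. The ylide `C/[N+:5]([CH2-:4])=[CH:9]\[C:8](C)=O` has its reacting unit in the three atoms C4, N5 and C9. C4 is a methylene end with the formal minus charge, bonded to N5. N5 has the formal plus charge, carries a methyl group and is double-bonded to C9. C9 carries one hydrogen and the acetyl group, whose carbonyl carbon is C8. The alkyne `COCC[C:3]#[CH:7]` has its triple bond between C3 and C7, with hydrogen on the terminal C7 and a methoxyethyl chain on C3. In the product `COCC[C:3]1=[CH:7][C@H:9]([C:8](C)=O)[N:5](C)[CH2:4]1` a new five-membered ring runs through N5, C4, C3, C7 and C9, and both formal charges are gone. C7-C3 is a double bond there, and N5-C9 a single bond. C9 is now a stereocentre, bearing hydrogen, the acetyl group, N5 and C7, and C4 is a ring methylene between N5 and C3. Barriers from the separated molecules, in electronic energy, in the gas phase, on geometries optimised at B3LYP-D3(BJ)/def2-SVP. This step's barrier is 8.6 kcal/mol at M06-2X/def2-TZVP and 7.9 kcal/mol at ωB97M-V/def2-TZVP: it moves by -0.7 kcal/mol. Eight of ten of the 209 steps of its class computed alike show a move between -1.1 kcal/mol and -0.4 kcal/mol, with a median of -0.7 kcal/mol: this step lies inside that span. What to allow for on a next step of this class computed alike: 0.4 kcal/mol around the barrier at M06-2X/def2-TZVP with the class's median added, as in eight of ten or more of these steps. The bare distance between this step's two barriers is 0.7 kcal/mol; after the median is added the sum, 7.9 kcal/mol, stands 0.0 kcal/mol away, within the allowance. This step is one of the 209 steps counted.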